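Start with the drawing: `COC(OC)[C@H:4]([CH:3]=[CH2:7])[N+:5](C)(C)[O-:6]>>COC(OC)/[CH:4]=[CH:3]/[CH2:7][O:6][N:5](C)C` is the dimethoxymethyl member, and `C[N+:5](C)([C@@H:4](c1ccccc1Cl)[CH:3]=[CH2:7])[O-:6]>>C[N:5](C)[O:6][CH2:7]/[CH:3]=[CH:4]/c1ccccc1Cl` is the 2-chlorophenyl member. What sits on the reacting atoms? N5 bears two methyl groups and O6, with a positive formal charge on N5 and a negative formal charge on O6. C4 bears N5, the alkene carbon C3 and one further group. C3 is double-bonded to the end carbon C7.

Now follow the bonds from one side of the arrow to the other. C7-O6 forms and C4-N5 breaks. C3-C4 rises to a double bond and C7-C3 drops to a single bond. In the product N5 keeps its two methyl groups and stays bonded to O6.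

What has been changed between the two reactions? One group, and you can point to it: the group on C4, an atom that loses a bond. Everything else is drawn alike, apart from the reactants' opposite configurations at C4, which do not affect the energies.

What would you expect from the structures alone? The forecaster reasoned that cleavage of C4-N5 would run ahead of closure of C7-O6 and that C4 would carry electron deficiency. It reasoned that the 2-chlorophenyl ring would delocalize that deficiency through conjugation. The forecaster judged that the dimethoxymethyl group would have no pi system to offer C4. The forecaster concluded that the 2-chlorophenyl member would have the lower barrier, and it guessed the gap between the two as well.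

One convention before the numbers: unless the sentence names something else, read every energy as electronic energy at ωB97M-V/def2-TZVP on geometries from B3LYP-D3(BJ)/def2-SVP in the gas phase and every barrier as measured from the reactant at its lowest located minimum. The blind forecast that the 2-chlorophenyl member would have the lower barrier holds: the barrier in electronic energy above the reactant at its lowest located minimum at ωB97M-V/def2-TZVP//B3LYP-D3(BJ)/def2-SVP in the gas phase for the 2-chlorophenyl member, 15.9 kcal/mol, is lower than that for the dimethoxymethyl member, 19.9 kcal/mol. On the size of the gap, the blind forecast of 2.5 kcal/mol for the gap by which the 2-chlorophenyl member would lie below the other, both barriers taken in electronic energy above the reactant at its lowest located minimum at ωB97M-V/def2-TZVP//B3LYP-D3(BJ)/def2-SVP in the gas phase, came out 1.5 kcal/mol too small, which counts as a hit. In the calculation, the barrier in electronic energy above the reactant at its lowest located minimum at ωB97M-V/def2-TZVP//B3LYP-D3(BJ)/def2-SVP in the gas phase of the 2-chlorophenyl member lies 4.0 kcal/mol below that of the dimethoxymethyl member.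

So what do the two transition states look like? One definition for what comes now: by bond order is meant the Wiberg bond order in the IAO basis, by charge the IAO charge, at B3LYP-D3(BJ)/def2-SVP. The group stands on C4. The bond to ask about next is C4-N5. The share of its change in bond order that C4-N5 has made at the transition state of the 2-chlorophenyl member, 40%, is smaller than that at the transition state of the dimethoxymethyl member, 58%. And the bond that closes at the other end of the chain, C7-O6? The share of its change in bond order that C7-O6 has made at the transition state of the 2-chlorophenyl member, 9%, is smaller than that at the transition state of the dimethoxymethyl member, 26%.

Now compare the two bonds inside each member. At the transition state of the dimethoxymethyl member, C4-N5 is further along than C7-O6, and at the transition state of the 2-chlorophenyl member, C7-O6 is less advanced than C4-N5. Where does each saddle point stand on its path? Here the transition state of the dimethoxymethyl member is central, and the transition state of the 2-chlorophenyl member is early.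

Take the charges atom by atom, starting with the closing pair. The charge on O6 at the transition state of the 2-chlorophenyl member, -0.53 e, is more negative than that at the transition state of the dimethoxymethyl member, -0.47 e, and the charge on C7 at the transition state of the 2-chlorophenyl member, -0.24 e, is more negative than that at the transition state of the dimethoxymethyl member, -0.20 e. On the carbon that bears the varied group, the charge on C4 at the transition state of the 2-chlorophenyl member, -0.11 e, is more positive than that at the transition state of the dimethoxymethyl member, -0.14 e.

Where does the step end? The reaction energy in electronic energy between the reactant and the product, each at its lowest located minimum at ωB97M-V/def2-TZVP//B3LYP-D3(BJ)/def2-SVP in the gas phase for the dimethoxymethyl member, -11.5 kcal/mol, is higher than that for the 2-chlorophenyl member, -13.3 kcal/mol.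

One atom remains, N5. The charge on N5 at the transition state of the 2-chlorophenyl member, 0.24 e, is more positive than that at the transition state of the dimethoxymethyl member, 0.19 e.

Does the charge on N5 go along with the barrier here?

In this pair the lower barrier in electronic energy above the reactant at its lowest located minimum at ωB97M-V/def2-TZVP//B3LYP-D3(BJ)/def2-SVP in the gas phase goes with the more positive charge on N5 at the transition state.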